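`C=CC[N:3]=[N+:4]=[N-:7].COCC[C:9]#[CH:8]`

Both reactions start from one azide, `C=CCN=[N+]=[N-]`, and both join it to a terminal alkyne whose inner carbon, C9, carries a methylene group. The reaction as drawn for the methoxymethyl member is `C=CC[N:3]=[N+:4]=[N-:7].COCC[C:9]#[CH:8]>>C=CC[n:3]1[n:4][n:7][c:9](CCOC)[cH:8]1`, and the same atom labels serve for the 3-furyl member. Two bonds form, N3-C8 and N7-C9. Each product carries a five-membered ring of three nitrogen atoms and two carbon atoms.

What differs lies beyond the methylene group. In `[CH:8]#[C:9]CCOC` that methylene bears a methoxymethyl group, and in `[CH:8]#[C:9]Cc1ccoc1` it bears a 3-furyl group. The varied group therefore stands on no atom that gains a bond, but on an atom next to one: the methylene separates it from C9. Does a change at that distance reach the barrier? And does it reach the two new bonds at the transition state?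

What follows is electronic energy at ωB97M-V/def2-TZVP on geometries from B3LYP-D3(BJ)/def2-SVP in the gas phase wherever nothing else is named, with each barrier counted from the separated molecules. Across the pair, going from the methoxymethyl member to the 3-furyl member lowers the barrier in electronic energy above the separated molecules at ωB97M-V/def2-TZVP//B3LYP-D3(BJ)/def2-SVP in the gas phase by 1.4 kcal/mol, from 20.8 kcal/mol to 19.4 kcal/mol.

The transition states come next, bond by bond. Bond orders are Wiberg bond orders in the IAO basis, at B3LYP-D3(BJ)/def2-SVP. The methylene that carries the varied group sits on C9. N7-C9 is the new bond at that carbon, and N3-C8 is the new bond at the terminal carbon, C8. How long is each bond, and how far has each come? N3-C8 at the transition state of the methoxymethyl member, 2.18 Å, and N7-C9, 2.20 Å, are about the same. As for progress in the calculation, at the transition state of the methoxymethyl member, N3-C8 and N7-C9 are about equally far along. The 3-furyl member faces the same two questions. N3-C8 at the transition state of the 3-furyl member, 2.19 Å, and N7-C9, 2.20 Å, are about the same. Its progress reads this way: at the transition state of the 3-furyl member, N3-C8 and N7-C9 are about equally far along.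

Set side by side, the two members are about the same in the N3-C8 distance, the N7-C9 distance, the mean share of their change in bond order that the two forming bonds have made and the synchronicity, all at the transition state. Where on the path does the saddle point stand? The transition state is early in both members.

Where does the step end? The reaction energy in electronic energy between the separate, relaxed molecules of the two sides at ωB97M-V/def2-TZVP//B3LYP-D3(BJ)/def2-SVP in the gas phase for the methoxymethyl member, -75.9 kcal/mol, and that for the 3-furyl member, -76.5 kcal/mol, are about the same.

A final look returns to the barrier, now from the method that supplied the geometries: the barrier in electronic energy above the separated molecules at B3LYP-D3(BJ)/def2-SVP in the gas phase for the 3-furyl member, 13.3 kcal/mol, is lower than that for the methoxymethyl member, 14.5 kcal/mol.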